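The forecaster thought first of a cycloaddition in which a three-atom dipole adds across a carbon-carbon double bond. The whole change reads `Br[C:4]#[N+:9][O-:2].COC(=O)[C:1](OC(C)=O)=[CH2:8]>>COC(=O)[C@@:1]1(OC(C)=O)[O:2][N:9]=[C:4](Br)[CH2:8]1`. As drawn, the bromine-bearing carbon C4 and the oxygen O2 are the two ends of the linear partner, with N9 between them. The alkene carbon C8 is a plain methylene end, and C1 carries both the methyl ester group and the acetoxy group. Two bonds form, C4-C8 and O2-C1, and the product holds a ring of five atoms made of C1, O2, N9, C4 and C8.

The forecaster reasoned that the ester group on C1 would pull electron density out of the alkene and bring its empty orbital down, which it thought would help a dipole with a fairly high filled orbital. It reasoned that the bromine on C4 would make the dipole more electrophilic as well. From these two points the forecaster expected the kind of barrier usual for such dipoles adding to activated alkenes, with the ester taking something off it.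

On the geometry, the forecaster argued that the carbon end of the dipole would seek the open methylene carbon. It thought that C1 would be the less accessible carbon and that the acetoxy oxygen could steady some positive character there. The forecaster therefore expected the carbon-oxygen contact to stay longer than the carbon-carbon contact at the saddle point. It also judged that both contacts would still be some way from their final lengths and that the energy released on ring closure would pull the saddle point toward the starting materials.

Now to the computed result, and to names for the two molecules: partner A is `[O-:2][N+:9]#[C:4]Br`, which bears O2, C4 and N9, and partner B is `[CH2:8]=[C:1](OC(C)=O)C(=O)OC`, which bears C1 and C8. In the optimised saddle point the reacting atoms form a ring of five atoms, with the methyl ester's carbonyl group s-cis to the C1-C8 double bond, and the structure has a single imaginary frequency of 381i cm-1. The carbon-carbon contact comes out with C4-C8 at 2.21 Å at the transition state. On that distance, the forecast of 2.18 Å for C4-C8 was 0.03 Å too short, which counts as a hit. In the finished ring the calculation has C4-C8 at 1.50 Å at the product end of the path. The other contact to look at is the one from oxygen, where the saddle point shows O2-C1 at 2.49 Å at the transition state. The forecast of 2.42 Å for O2-C1 was 0.07 Å too short, which counts as a hit. The closed ring shows O2-C1 at 1.44 Å at the product end of the path.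

Distances are one way to see how much bonding is there; bond orders are another. A word on definitions: the charges are IAO charges and the bond orders are of Wiberg's kind, in the IAO basis, at B3LYP-D3(BJ)/def2-SVP. By that count, C4-C8 stands at 27% of its change in bond order at the transition state, and O2-C1 stands at 14% of its change in bond order. For the pair, the two forming bonds have made 21% of their change in bond order on average. The motion through the saddle point can be split between the two contacts as well: of the stretching of the two forming bonds in the imaginary mode, C4-C8 makes up 77%. As for the course of the path, along the path the bonds change in one stage, and along the path O2-C1 lags behind C4-C8. Concerning the position of the saddle point along the way, the blind forecast that the transition state would be early holds: the transition state is early.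

That leaves the energies, and the convention comes before them: what follows is electronic energy at ωB97M-V/def2-TZVP on geometries from B3LYP-D3(BJ)/def2-SVP in the gas phase wherever nothing else is named, with each barrier counted from the separated molecules. Ring closure comes with a -60.9 kcal/mol reaction energy in electronic energy between the separate, relaxed molecules of the two sides at ωB97M-V/def2-TZVP//B3LYP-D3(BJ)/def2-SVP in the gas phase. The climb to the saddle point is what decides how readily the two partners combine, and the calculation gives an 8.3 kcal/mol barrier in electronic energy above the separated molecules at ωB97M-V/def2-TZVP//B3LYP-D3(BJ)/def2-SVP in the gas phase. Set against that figure, the blind forecast of 12.5 kcal/mol for the barrier in electronic energy above the separated molecules at ωB97M-V/def2-TZVP//B3LYP-D3(BJ)/def2-SVP in the gas phase was 4.2 kcal/mol too high.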